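`CC(C)c1ccc[c:7]([N+:5]#[C-:8])c1`

Let us start with what the drawing gives us: a benzene ring carrying an isopropyl group and, meta to it, an isocyanide group, bound to the ring carbon C7 through N5, with C8 as the terminal carbon. N5 bears a formal positive charge and C8 a formal negative one. On the board the whole step reads `CC(C)c1ccc[c:7]([N+:5]#[C-:8])c1>>CC(C)c1ccc[c:7]([C:8]#[N:5])c1`. The step drawn here, read from left to right, is a rearrangement of an isocyanide to a nitrile. Comparing the two sides, C7-N5 breaks and C7-C8 forms. The carbon-nitrogen triple bond appears on both sides, and the isopropyl group stays where it is.

Before we look at any number, let us follow what a forecaster made of these structures alone. The forecaster expected the step to run downhill, because the isocyanide would carry separated charges and the nitrile would be neutral. The forecaster judged that the meta isopropyl group would disturb the reacting centre only weakly. For the top of the climb, the forecaster pictured a bridged shape with C7 sliding across a bent triple bond. One would then expect the barrier to be the price of that bending. The forecaster argued that the pi system of the ring should ease the bridged shape a little.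

Now to the board. A word on the count: energies are given in electronic energy at ωB97M-V/def2-TZVP//B3LYP-D3(BJ)/def2-SVP in the gas phase, unless something else is named, and a barrier is counted from the reactant at its lowest located minimum. For the saddle point of this step the calculation gives a barrier of 37.1 kcal/mol in electronic energy above the reactant at its lowest located minimum at ωB97M-V/def2-TZVP//B3LYP-D3(BJ)/def2-SVP in the gas phase. The blind forecast of 38.0 kcal/mol for the barrier in electronic energy above the reactant at its lowest located minimum at ωB97M-V/def2-TZVP//B3LYP-D3(BJ)/def2-SVP in the gas phase lies 0.9 kcal/mol over the calculated value and counts as a hit. Across the whole step we have a reaction energy in electronic energy between the separate, relaxed molecules of the two sides at ωB97M-V/def2-TZVP//B3LYP-D3(BJ)/def2-SVP in the gas phase that comes to -19.8 kcal/mol. The blind forecast of -23.0 kcal/mol for the reaction energy in electronic energy between the separate, relaxed molecules of the two sides at ωB97M-V/def2-TZVP//B3LYP-D3(BJ)/def2-SVP in the gas phase lies 3.2 kcal/mol under the calculated value.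

Where do we start the count? One molecule reacts in this step, and we have two places to put our zero: the lowest minimum of the reactant and the end of the path itself. That second start carries a barrier of 37.1 kcal/mol in electronic energy above the minimum at the reactant end of the path at ωB97M-V/def2-TZVP//B3LYP-D3(BJ)/def2-SVP in the gas phase.

Now we keep the same structures and change only the method. On the geometries optimised at B3LYP-D3(BJ)/def2-SVP, the saddle point's and those of the minima on both sides, the barrier in electronic energy above the reactant at its lowest located minimum in the gas phase comes to 42.1 kcal/mol at B3LYP-D3(BJ)/def2-SVP, 37.4 kcal/mol at M06-2X/6-311+G(d,p), 38.4 kcal/mol at M06-2X/6-31G(d), 37.9 kcal/mol at PBE0-D3(BJ)/def2-TZVP and 37.1 kcal/mol at ωB97M-V/def2-TZVP. Let us take the shifts one at a time. To begin with, going from B3LYP-D3(BJ)/def2-SVP to M06-2X/6-31G(d)//B3LYP-D3(BJ)/def2-SVP, in electronic energy in the gas phase, lowers the barrier, counted from the reactant at its lowest located minimum, by 3.7 kcal/mol. Next on the board, going from B3LYP-D3(BJ)/def2-SVP to PBE0-D3(BJ)/def2-TZVP//B3LYP-D3(BJ)/def2-SVP, in electronic energy in the gas phase, lowers the barrier, counted from the reactant at its lowest located minimum, by 4.3 kcal/mol. Finally, going from B3LYP-D3(BJ)/def2-SVP to M06-2X/6-311+G(d,p)//B3LYP-D3(BJ)/def2-SVP, in electronic energy in the gas phase, lowers the barrier, counted from the reactant at its lowest located minimum, by 4.8 kcal/mol.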